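A: Start with the reactant as drawn, `C#CC1=CC[O:1][CH2:4]1`. It is a five-membered ring holding one oxygen and one double bond, and an ethynyl group hangs on one carbon of that double bond.

B: And the reacting carbon?

A: C4 is a methylene carbon of the ring. On one side it is bonded to the ring oxygen O1, on the other to the alkene carbon that carries the ethynyl group. Its two hydrogens are H4a and H4b.

B: What does the step do to them?

A: C4-H4a breaks, C4-H4b breaks, and H4a-H4b forms. The products are `[H][H]` and `C#CC1=CC[O+:1]=[C-:4]1`, in which C4 bears no hydrogen and is drawn with a formal negative charge next to a positively charged O1. In the drawing, O1-C4 rises to a double bond.

B: What would one expect from these structures alone?

A: The forecaster reasoned that taking both hydrogens off a saturated carbon should be very costly. It thought that the lone pair on the oxygen would pay back only part of the loss. The forecaster concluded that so endothermic a step should have a late transition state.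

B: And the sequence of the bond changes?

A: The forecaster pictured an unsymmetrical departure, in which one hydrogen should let go of carbon sooner than its partner. It guessed that C4-H4a would change before H4a-H4b. The forecaster expected everything to pass in one stage, with no hidden intermediate. For the height it expected a value typical of hydrogen loss from an ether-type carbon, which the oxygen should bring down somewhat.

B: Then let us walk the path. Conventions before anything else.

A: Throughout, energies are given in electronic energy at B3LYP-D3(BJ)/def2-SVP in the gas phase, unless something else is named, and a barrier is counted from the minimum at the reactant end of the path. Also, the charges are IAO charges and the bond orders are of Wiberg's kind, in the IAO basis.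

B: Where does the top of the path lie, and how do the three atoms C4, H4a and H4b stand there?

A: They form the three-membered ring of the transition state, with O1 outside it, and 44% into the stretch of the path in which the bonds change, the electronic energy at B3LYP-D3(BJ)/def2-SVP in the gas phase stands at 81.6 kcal/mol above the minimum at the reactant end of the path; H4a-H4b is 0.99 Å long (bond order 0.37), C4-H4a is 1.26 Å long (0.58), C4-H4b is 1.91 Å long (0.42).

B: That point is the saddle itself?

A: Yes; the transition state comes at 44% of the stretch of the path in which the bonds change. On its position, the blind forecast that the transition state would be late does not hold: judged by how far the bond changes have come, the transition state is central.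

B: The two hydrogens started out alike. Do they still stand alike at the saddle?

A: By the bond orders, at the transition state, C4-H4b is further along than C4-H4a. Between the remaining pair, at the transition state, C4-H4a and H4a-H4b are about equally far along.

B: What of the sequence along the whole path?

A: The blind forecast that C4-H4a would change before H4a-H4b along the path stays open: the calculation does not settle it.

B: Now beyond the saddle. I want to see how the hydrogen pair stands relative to C4 on the product side.

A: Look at all three distances again: 77% into the stretch of the path in which the bonds change, the electronic energy at B3LYP-D3(BJ)/def2-SVP in the gas phase stands at 74.7 kcal/mol above the minimum at the reactant end of the path; H4a-H4b is 0.80 Å long (bond order 0.82), C4-H4a is 1.71 Å long (0.17), C4-H4b is 2.37 Å long (0.13).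

B: Is there any pause on the way?

A: As to the shape of the path, the blind forecast that the path would run in one stage holds: the path runs in one stage.

B: So what is the height of the climb?

A: The path's own level yields a barrier of 81.6 kcal/mol in electronic energy above the minimum at the reactant end of the path at B3LYP-D3(BJ)/def2-SVP in the gas phase. On the same geometries, the second functional returns a barrier of 87.0 kcal/mol in electronic energy above the minimum at the reactant end of the path at ωB97M-V/def2-TZVP//B3LYP-D3(BJ)/def2-SVP in the gas phase.

B: And the number put forward in advance?

A: Against the path's own level, the blind forecast of 85.0 kcal/mol for the barrier in electronic energy above the minimum at the reactant end of the path at B3LYP-D3(BJ)/def2-SVP in the gas phase came out 3.4 kcal/mol too high.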